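Read the two reactants as drawn. The amino member is `C=[CH:9][C:7](=O)/[C:2](N)=[C:1](\C)N` and the hydroxy member is `C=[CH:9][C:7](=O)/[C:2](O)=[C:1](\C)N`. In both, a vinyl group hangs by C9 on the carbonyl carbon C7. C7 is bonded to C2, and C2 is double-bonded to C1, which bears a methyl group and an amino group. The products are `C=[CH:9][C:1](C)(N)[C:2](N)=[C:7]=O` and `C=[CH:9][C:1](C)(N)[C:2](O)=[C:7]=O`. Set beside the reactants, they show that C7-C9 breaks and C1-C9 forms. The four reacting atoms C1, C2, C7 and C9 make up a ring of four at the saddle point.

The one group that differs is the amino or hydroxy group on C2. C2 is bonded to C1 and to C7, the two carbons that exchange the vinyl group, and it takes no part itself in either the forming or the breaking bond.

What would one expect from the structures alone? The forecaster pictured C9 bridging the two outer carbons of the three-carbon frame. It reasoned that a group on the middle carbon would have no good way to help by donation there. The forecaster argued that a strongly donating amino group should push electron density into a developing ketene that does not want it, and that this would cost energy at the transition state. It thought that the hydroxy group, as the weaker donor and the one with the stronger pull on electrons, would tolerate the ketene character better. The forecaster therefore expected the hydroxy member to have the advantage in barrier, by some margin.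

Now to the energies, with the convention stated once: barriers are counted from the reactant as the data set optimised it on its own; unless something else is named they are given in electronic energy, in the gas phase, at B3LYP-D3/TZVP. The energies are the RGD1 data set's own, at B3LYP-D3/TZVP; the set assigned each saddle point to its reaction with a trained classifier and reports no path followed from any of them at a DFT level; bond orders and charges are ours, at B3LYP-D3(BJ)/def2-SVP on the data set's geometries.

The calculation gives the effect of the change on C2 directly: the barrier in electronic energy at B3LYP-D3/TZVP in the gas phase (above the reactant as the data set optimised it on its own) of the hydroxy member lies 7.0 kcal/mol above that of the amino member. On which member has the advantage: the blind forecast that the hydroxy member would have the lower barrier does not hold: the barrier in electronic energy at B3LYP-D3/TZVP in the gas phase (above the reactant as the data set optimised it on its own) for the hydroxy member, 71.8 kcal/mol, is higher than that for the amino member, 64.8 kcal/mol. On the size of the gap: the blind forecast of 3.0 kcal/mol for the gap by which the hydroxy member would lie below the other, both barriers taken in electronic energy at B3LYP-D3/TZVP in the gas phase (above the reactant as the data set optimised it on its own), came out 10.0 kcal/mol too large.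

Next comes the product side, where the group on C2 sits on the ketene. By the calculation, the reaction energy in electronic energy at B3LYP-D3/TZVP in the gas phase (between the molecules of the two sides, each as the data set optimised it on its own) for the hydroxy member, 29.6 kcal/mol, is higher than that for the amino member, 23.3 kcal/mol.

That leaves the picture at the saddle point itself, and for it one definition is needed: bond orders are Wiberg bond orders in the IAO basis, at B3LYP-D3(BJ)/def2-SVP on the data set's geometries. For the place of the saddle point between the two sides, the calculation finds that the transition state is central in both members. The bonds to ask about are C7-C9 and C1-C9, both of which sit next to the varied group, and by the calculation the two members are about the same in the mean share of their change in bond order that the two forming and breaking bonds have made, the share of its change in bond order that C1-C9 has made, the share of its change in bond order that C7-C9 has made and the synchronicity, all at the transition state.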